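Let us read the reactant before anything else: `C[C:1](=O)[NH:5]C[C:2](C)=[C:3]=O`. C1 is the carbonyl carbon of an acetyl group, and it is bonded to N5, which carries one hydrogen. From N5 a methylene group leads to C2. C2 bears a methyl group and is doubly bonded to C3, and C3 is itself doubly bonded to an oxygen atom at the end of the chain.

Now the product, `C[C:1](=O)[C@@:2]1(C)C[NH:5][C:3]1=O`. What has become of the acetyl group? It stands on C2. The bond N5-C1 breaks and the bond C1-C2 forms. And where has the nitrogen gone? The bond N5-C3 forms, so a ring closes in the product, made of C2, the methylene carbon, N5 and C3. The bond C2-C3 drops to a single bond. C2 now carries four different carbon neighbours and is a stereocentre.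

What does the saddle point look like? There the reacting atoms C1, C2, C3 and N5 form a ring of four atoms. The saddle point and the minima on both sides of it were optimised at B3LYP-D3(BJ)/def2-SVP, and every other level you will meet here is a single point on those geometries.

How high is the climb for this acetyl shift, and what does the number do when you hand the same geometries to another level? Before any energy you need the convention: barriers are counted from the minimum at the reactant end of the path; unless something else is named they are given in electronic energy, in the gas phase, at B3LYP-D3(BJ)/def2-SVP.

Take the shifts one level at a time, beginning with the level whose name differs from the geometry's own only in the dispersion term. In electronic energy in the gas phase, the change from B3LYP-D3(BJ)/def2-SVP to B3LYP/def2-SVP//B3LYP-D3(BJ)/def2-SVP raises the barrier, counted from the minimum at the reactant end of the path, by 1.9 kcal/mol. Next comes a level with another name and another basis set. In electronic energy in the gas phase, the change from B3LYP-D3(BJ)/def2-SVP to M06-2X/def2-TZVP//B3LYP-D3(BJ)/def2-SVP raises the barrier, counted from the minimum at the reactant end of the path, by 2.9 kcal/mol. What about the third? In electronic energy in the gas phase, the change from B3LYP-D3(BJ)/def2-SVP to ωB97M-V/def2-TZVP//B3LYP-D3(BJ)/def2-SVP raises the barrier, counted from the minimum at the reactant end of the path, by 1.2 kcal/mol.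

With the shifts in hand, you can set the barriers themselves side by side, in the same order of levels. On the geometries optimised at B3LYP-D3(BJ)/def2-SVP, the saddle point's and those of the minima on both sides, the barrier in electronic energy above the minimum at the reactant end of the path in the gas phase comes to 58.3 kcal/mol at B3LYP-D3(BJ)/def2-SVP, 60.3 kcal/mol at B3LYP/def2-SVP, 61.3 kcal/mol at M06-2X/def2-TZVP and 59.5 kcal/mol at ωB97M-V/def2-TZVP.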